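Groups beside the moving bond come first, with the amide unit in the middle of each drawing. `COc1cn(-c2ccccc2)[n:6][c:5]1[C:2](=[O:1])[NH:4][c:7]1ccc(C)cn1`, compound P, has C2 attached to C5 of a pyrazole ring, and that ring also carries a phenyl group on its other nitrogen and a methoxy group on a carbon. N6 is the ring nitrogen bonded to C5, and on the far side of the amide, N4 bears H4 and C7 of a pyridine ring with a methyl group. `c1ccc2nc[c:9]([NH:12][C:10]([C:11](c3c[nH]c4ccccc34)=[O:13])=[O:14])cc2c1`, compound Q, has O14 on C10, and C10 is bonded to C11, another carbonyl carbon, which holds O13 and an indole ring. Its N12 bears H12 and C9 of a quinoline ring. `[H]/N=C1\N[C@](C)(c2ccc[c:15]([NH:18][C:16](=[O:17])[c:20]3ccccc3)c2Cl)CC(=O)N1C1CCOCC1`, compound R, has O17 on C16, and C16 is bonded to C20 of a phenyl ring. Its N18 bears H18 and C15 of a benzene ring, with a chlorine on the neighbouring carbon; the next ring position carries a ring with an imino group and a tetrahydropyran substituent. Each shows a rotation about the carbon-nitrogen bond of an N-aryl amide. That gives these notes a shared question: how do the barriers rank? A neural network potential named OrbMol v2 produced the coordinates and energies. I take the energies first and walk through the geometry afterwards. Counting starts at the starting form, with gas-phase electronic energy. My notebook opens with a saddle point 12.7 kcal/mol above the start for compound R and goes on to a barrier of 17.9 kcal/mol for compound P. The last line gives a saddle point 25.1 kcal/mol above the start for compound Q. One starting conformer of each molecule was followed. The end minus the start of compound R comes to 0.4 kcal/mol, and the two count as level. Counted from the start, the final form of compound P is 6.8 kcal/mol higher. The end of compound Q lies 8.3 kcal/mol above the start. The barriers rise in the order compound R, compound P, compound Q. Now the geometry, taking compound R first. At the start C15 of compound R stands on the side of O17, and at the end H18 does. At the start C16-N18 of compound R is 1.38 Å, at the saddle point 1.45 Å, at the end 1.38 Å. A turn about C15-N18 of compound R comes with the motion. The group joined through C16-C20 of compound R turns as well. Compound P comes next, and its pyrazole nitrogen and amide hydrogen are the pair to track. The side of O1 of compound P is held by C7 at the start and by H4 at the end. At the saddle point C2-N4 of compound P comes to 1.44 Å; it is 1.37 Å at the start and 1.37 Å at the end. The contact H4···N6 of compound P goes from 2.2 Å at the start to 3.4 Å at the saddle and to 3.8 Å at the end. The group joined through C5-C2 of compound P turns as well. Compound Q comes last, and here the pair to track is the amide hydrogen and the ketone oxygen. At the start C9 of compound Q stands on the side of O14, and at the end H12 does. At the start C10-N12 of compound Q is 1.35 Å, at the saddle point 1.44 Å, at the end 1.36 Å. At the start the contact H12···O13 of compound Q is 2.1 Å, at the transition state 3.6 Å, at the end 3.8 Å. N12-C9 of compound Q turns as well on the way. The group joined through C10-C11 of compound Q turns as well. Each molecule has a single located transition state here, and others may exist. In my margin I keep the chlorine of compound R and the indole ketone of compound Q as labels for what each amide carries. The potential stands in for ωB97M-V with def2-TZVPD. Pyridine on compound P, quinoline on compound Q, and a chlorinated benzene ring on compound R are the nitrogen substituents to keep in view when rereading. These are different molecules, so a gap in barrier need not come from the axis alone.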